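In `C[c:7]1[n:2][n:4](-c2ccc(Cl)cc2)[c:9](=O)[o:1]1>>C[C:7]#[N+:2][N-:4]c1ccc(Cl)cc1.O=[C:9]=[O:1]`, a methyl group sits on C7 and a para-chlorophenyl group on N4, while C9, between N4 and O1, carries an exocyclic oxygen as a carbonyl group. As drawn, from left to right, this step is a loss of carbon dioxide from a 1,3,4-oxadiazol-2(3H)-one to a nitrile imine. The reactant holds two rings, the chlorophenyl ring and a five-membered ring closed through C7, N2, N4, C9 and O1. C7 stands between N2 and O1 and bears the methyl group; N2 stands between C7 and N4 and bears no substituent; O1 bears none either and links C7 to C9. The chlorine stands para to N4 on the aryl ring, and no bond of that aryl ring is among those that change. Two bonds of the five-membered ring break: C7-O1 breaks and N4-C9 breaks. These two breaks separate C9 and O1, with the carbonyl oxygen on C9, from the other three ring atoms. No pair of atoms that stands apart in the reactant becomes bonded: what is new lies in bonds already present. C9-O1 rises to a double bond, and C9 then bears two double bonds to oxygen in `O=C=O`. C7-N2 rises to a triple bond in `C[C:7]#[N+:2][N-:4]c1ccc(Cl)cc1`, an open chain in which C7 keeps the methyl group, N2 carries a formal positive charge and N4, with a formal negative charge, keeps the aryl group. B3LYP-D3(BJ)/def2-SVP, gas phase, for energies, geometries and harmonic frequencies alike; in this class one molecule passes through the saddle point, and both barriers count from the reactant at its lowest located minimum. The energy that vibrations keep at absolute zero, the zero-point energy, differs between starting point and saddle point: that difference is added. 54.1 kcal/mol in electronic energy, 50.4 kcal/mol with zero-point energy: a correction of -3.7 kcal/mol. 83 reactions of the class are counted: their median correction is -3.3 kcal/mol, and four of five run from -3.6 kcal/mol to -3.0 kcal/mol. A margin of 0.3 kcal/mol around the electronic barrier less 3.3 kcal/mol took in at least four in five of these reactions: keep it for a further reaction. What the median correction gives here, 50.8 kcal/mol, misses the computed 50.4 kcal/mol by 0.4 kcal/mol: outside the margin.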